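The forecaster could see the drawn structures and the bonds that change, but it could see no computed energy, length or bond order. The step as drawn is `C[Si:4](C)(C)[C@@H:2]1[CH:8]=[CH:6][CH:9]=[C:7]1C1CC1>>C[Si:4](C)(C)[C@H:8]1[CH:2]=[C:7](C2CC2)[CH:9]=[CH:6]1`. The step drawn here, read from left to right, is a [1,5]-sigmatropic shift of a silyl group around a cyclopentadiene ring.

In the reactant, the trimethylsilyl group stands on C2, the one saturated carbon of a five-membered ring. C2 is bonded to C8 and C7, C8 is double-bonded to C6, C9 is double-bonded to C7, and C7 carries the cyclopropyl group. In the product, the silyl group stands on C8, C2 is double-bonded to C7, C9 is double-bonded to C6, and the cyclopropyl group stays on C7. Reading from left to right, Si4-C2 breaks and Si4-C8 forms; C2-C7 and C6-C9 each rise to a double bond, while C8-C6 and C9-C7 each drop to a single bond.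

The forecaster reasoned that silicon would be large and polarizable enough to share its bonding between two adjacent ring carbons. It reasoned that the main cost would be the partial loss of one silicon-carbon bond before the other had formed. It expected a developing delocalization in the ring to offset part of that cost. The forecaster inferred the barrier height from the balance of these two terms. The forecaster mistakenly judged that the cyclopropyl group on C7 would be remote from the migrating silicon, though C7 is bonded directly to C2, the carbon that the silicon leaves. It judged that this group would do little to bias the energy of the shift, since it would stand on a diene carbon at both ends. A shift close to thermoneutral should then have a central transition state. The two silicon-carbon distances at that point should be close to equal. A small residual preference for the reactant-side bonding should leave Si4-C2 marginally shorter than Si4-C8. Both distances should be stretched beyond a normal silicon-carbon single bond.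

For the energetics, energies are given in electronic energy at PBE0-D3(BJ)/def2-SVP//B3LYP-D3(BJ)/def2-SVP in the gas phase, unless something else is named, and a barrier is counted from the minimum at the reactant end of the path. Along this route, the path has a single stage. The calculation finds a reaction energy in electronic energy between the minima at the two ends of the path at PBE0-D3(BJ)/def2-SVP//B3LYP-D3(BJ)/def2-SVP in the gas phase that comes to -0.4 kcal/mol. For the climb to the saddle point, on the geometries optimised at B3LYP-D3(BJ)/def2-SVP, the saddle point's and those of the minima on both sides, the barrier in electronic energy above the minimum at the reactant end of the path in the gas phase comes to 14.5 kcal/mol at B3LYP-D3(BJ)/def2-SVP, 14.9 kcal/mol at B3LYP-D3(BJ)/def2-TZVP, 13.5 kcal/mol at ωB97M-V/def2-TZVP, 14.6 kcal/mol at ωB97X-D/def2-TZVP and 12.3 kcal/mol at PBE0-D3(BJ)/def2-SVP. The blind forecast of 14.0 kcal/mol for the barrier in electronic energy above the minimum at the reactant end of the path at PBE0-D3(BJ)/def2-SVP//B3LYP-D3(BJ)/def2-SVP in the gas phase came out 1.7 kcal/mol too high, which counts as a hit.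

The geometry comes next, starting with the bond that is lost. The optimised structures have Si4-C2 measuring 1.93 Å at the reactant end of the path and Si4-C2 measuring 2.17 Å at the transition state. The forecast of 2.33 Å for Si4-C2 came out 0.16 Å too long. For the new bond to silicon, the path has Si4-C8 measuring 1.93 Å at the product end of the path and Si4-C8 measuring 2.21 Å at the transition state. The forecast of 2.36 Å for Si4-C8 came out 0.15 Å too long, which counts as a hit. Si4-C8 at the transition state, 2.21 Å, is longer than Si4-C2, 2.17 Å.

For the electronic side of the saddle point, by bond order is meant the Wiberg bond order in the IAO basis, by charge the IAO charge, at B3LYP-D3(BJ)/def2-SVP. The migrating silicon bears a charge of 1.12 e on Si4 at the reactant end of the path and a charge of 1.14 e on Si4 at the transition state. The carbon it leaves has a charge of -0.37 e on C2 at the reactant end of the path and a charge of -0.27 e on C2 at the transition state. The carbon it joins has a charge of -0.16 e on C8 at the reactant end of the path and a charge of -0.24 e on C8 at the transition state. Within the ring, the saddle point shows C2-C7 with a bond order of 1.30, along with C6-C9 with a bond order of 1.41. The remaining ring bonds include C8-C6 with a bond order of 1.38 and C9-C7 with a bond order of 1.43. Around silicon, the saddle point shows Si4-C8 with a bond order of 0.36, alongside Si4-C2 with a bond order of 0.41. Si4-C8 has covered 46% of the way to its product bond order, and Si4-C2 has covered 49% of the way to its product bond order. On average the two forming and breaking bonds stand at 47% of their change in bond order. At the transition state, Si4-C2 and Si4-C8 are about equally far along. The blind forecast that the transition state would be central holds: the transition state is central.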